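`C[N+:1](C)([O-:6])[CH2:2][CH2:9]C1CC1`

H9-O6 has to form, H9-C9 has to break and C2-N1 has to break, all in this reaction as drawn: `C[N+:1](C)([O-:6])[CH2:2][CH2:9]C1CC1>>C[N:1](C)[OH:6].C1CC1[CH:9]=[CH2:2]`. As drawn, from left to right, this step is a Cope elimination.

The starting material is a tertiary amine oxide. N1 carries two methyl groups, O6 and a two-carbon chain, four bonds in all, and the drawing gives it a formal plus charge, with the matching formal minus charge on O6. The chain starts at C2, a methylene group bonded to N1 and C9. C9 is a second methylene group: it bears H9 and one further hydrogen, and its remaining bond goes to a cyclopropyl group. The molecule has no other functional group. The drawing has one reactant on the left and two products on the right.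

For the nitrogen end, H9-C9 breaks and H9-O6 forms. C2-N1 breaks, which parts the chain from N1. C9-C2 rises to a double bond.

One product is dimethylhydroxylamine: N1 is now a neutral amine nitrogen with three single bonds, to its two methyl groups and to O6, and O6 is a neutral hydroxyl oxygen bearing the former H9. The other product is vinylcyclopropane: C2 is now a terminal methylene group, C9 is a vinyl carbon bearing one hydrogen, and the new double bond stands on the cyclopropyl group. The three-membered ring is drawn the same on both sides of the reaction.

Counted from the reactant at its lowest located minimum; in this class one molecule passes through the saddle point; all at B3LYP-D3(BJ)/def2-SVP in the gas phase, the geometries and harmonic frequencies too. The energy that vibrations keep at absolute zero, the zero-point energy, differs between starting point and saddle point: that difference is added. The barrier goes from 20.2 kcal/mol in electronic energy to 15.6 kcal/mol with zero-point energy: by -4.6 kcal/mol. 63 reactions of the class are counted: their median correction is -4.3 kcal/mol, and four of five run from -4.8 kcal/mol to -3.5 kcal/mol. A margin of 0.8 kcal/mol around the electronic barrier less 4.3 kcal/mol took in at least four in five of these reactions: keep it for a further reaction. Here: 20.2 kcal/mol less 4.3 kcal/mol leaves 15.9 kcal/mol, against 15.6 kcal/mol computed: 0.3 kcal/mol apart, inside the margin. B3LYP-D3(BJ)/def2-SVP puts this step's electronic barrier too low: on the same geometries ωB97M-V/def2-TZVP gives 29.3 kcal/mol.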